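What can be read off the drawing before any energy is asked for? The diene `[CH2:2]=[CH:4]/[CH:5]=[CH:6]/OC(C)=O` carries an acetoxy group on C6, one end of its four-carbon chain, and C2 at the other end is a plain methylene. The alkene `[CH2:8]=[CH:7]C(N)=O` carries a primary amide group on C7, and C8 is again a methylene end. In the product `CC(=O)O[C@H:6]1[CH:5]=[CH:4][CH2:2][CH2:8][C@@H:7]1C(N)=O` C2-C8 forms and C6-C7 forms, so a six-membered carbocycle closes with the acetoxy carbon and the amide carbon as neighbours. C4-C5 rises to a double bond. C2-C4 drops to a single bond, C5-C6 drops to a single bond, and C8-C7 drops to a single bond. The saddle point studied is the exo one, with the amide carbonyl s-cis to the C8-C7 double bond and the reacting atoms in a ring of six.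

How high would one place it from the structures alone? The forecaster reasoned that the acetoxy oxygen feeds electron density into the diene and that the amide carbonyl pulls it out of the alkene. It reasoned that both effects are mild, so an ordinary barrier for a cycloaddition of this sort should result. The forecaster argued that counting from the free partners subtracts no prior complex. For the reaction energy the forecaster thought that trading two pi bonds for two sigma bonds should release a lot of energy, and that the substituents would take away only a little of it.

A number needs its convention: energies are given in electronic energy at ωB97M-V/def2-TZVP//B3LYP-D3(BJ)/def2-SVP in the gas phase, unless something else is named, and a barrier is counted from the separated molecules. For the saddle point the calculation finds a barrier of 17.3 kcal/mol in electronic energy above the separated molecules at ωB97M-V/def2-TZVP//B3LYP-D3(BJ)/def2-SVP in the gas phase. On the height of the climb, the blind forecast of 18.5 kcal/mol for the barrier in electronic energy above the separated molecules at ωB97M-V/def2-TZVP//B3LYP-D3(BJ)/def2-SVP in the gas phase was 1.2 kcal/mol too high, which counts as a hit. The blind forecast of -40.0 kcal/mol for the reaction energy in electronic energy between the separate, relaxed molecules of the two sides at ωB97M-V/def2-TZVP//B3LYP-D3(BJ)/def2-SVP in the gas phase was 9.9 kcal/mol too high.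

Which other figures describe the same saddle point? With vibrations in their ground state, going from electronic energy to electronic energy with zero-point energy at B3LYP-D3(BJ)/def2-SVP in the gas phase raises the barrier, counted from the separated molecules, by 2.2 kcal/mol. Thermal terms come next: going from electronic energy to enthalpy at B3LYP-D3(BJ)/def2-SVP in the gas phase raises the barrier, counted from the separated molecules, by 1.2 kcal/mol. The free energy is a different matter, with a barrier of 33.5 kcal/mol in free energy (harmonic, 1 atm) above the separated molecules at ωB97M-V/def2-TZVP//B3LYP-D3(BJ)/def2-SVP in the gas phase. What about the softest vibrations? In the treatment after Grimme each vibration's entropy is placed between that of a harmonic oscillator and that of a free rotor, closer to the rotor the softer the vibration is, while zero-point energy and enthalpy stay harmonic. Handled so, the step has a barrier of 33.9 kcal/mol in free energy (low modes after Grimme, 1 atm) above the separated molecules at ωB97M-V/def2-TZVP//B3LYP-D3(BJ)/def2-SVP in the gas phase. The standard state remains, and there the same treatment yields a barrier of 32.0 kcal/mol in free energy (low modes after Grimme, 1 M) above the separated molecules at ωB97M-V/def2-TZVP//B3LYP-D3(BJ)/def2-SVP in the gas phase.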